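In `C[C:4](C)=[N:6][CH2:7][OH:9]>>C[C:4](C)([N:6]=[CH2:7])[OH:9]` the bond to be made is C4-O9 and the bond to be broken is C7-O9. What is called its class here: steps of two public data sets, computed anew, whose bonds form, break and change in order between the same elements and in the same pattern as this one's.

What is the starting molecule? It is a neutral open chain, an imine with no ring and no formal charge on any atom. C4 carries two methyl groups and stands at the carbon end of a double bond to N6. N6 has two neighbours, C4 and C7, and bears no hydrogen. C7 is a methylene carbon with two hydrogens, and its remaining bond goes to O9, the oxygen of a hydroxyl group.

Which atoms take part in the change? Four do: C4, N6, C7 and O9. The two methyl groups stay on C4 as drawn, the two hydrogens stay on C7, and the hydrogen on O9 stays with its oxygen. No hydrogen moves in this step.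

What happens between those atoms? The hydroxyl group passes from C7 to C4, across N6. In the same step C4-N6 drops to a single bond and C7-N6 rises to a double bond.

What shape do the reacting atoms take at the saddle point? They form a ring of four atoms, running C4, N6, C7, O9 and back to C4.

What is new in the product? C4 now bears the hydroxyl group beside its two methyl groups and N6, and it has no double bond left. C7 is now a terminal methylene end, double-bonded to N6. The product is again a neutral open chain, an isomer of the starting molecule.

Gas phase, electronic energies, barriers from the minimum at the reactant end of the path; the geometries come from B3LYP-D3(BJ)/def2-SVP. At B3LYP/def2-SVP this step's barrier is 64.8 kcal/mol, at B3LYP-D3(BJ)/def2-SVP 64.2 kcal/mol: a move by -0.6 kcal/mol. Among the 72 steps of its class computed alike the median move is -0.7 kcal/mol; between -1.3 kcal/mol and -0.2 kcal/mol lie eight of ten: this step lies inside that span. For a next step of this class computed alike: add the class's median to the barrier at B3LYP/def2-SVP and allow for 0.6 kcal/mol: in eight of ten or more of these steps the sum lay that near the barrier at B3LYP-D3(BJ)/def2-SVP. This step's own sum, 64.1 kcal/mol, misses its barrier at B3LYP-D3(BJ)/def2-SVP by 0.1 kcal/mol: within the allowance; taken as it is, the barrier at B3LYP/def2-SVP misses that at B3LYP-D3(BJ)/def2-SVP by 0.6 kcal/mol; this step is itself among the 72 steps counted.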